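One bond to boron has to be made and one broken in the labelled reaction `C[B:2](C)[C@@H:3]1[CH:1]=[CH:8][CH:6]=[C:9]1c1cc(F)cc(F)c1>>C[B:2](C)[C@:9]1(c2cc(F)cc(F)c2)[CH:3]=[CH:1][CH:8]=[CH:6]1`: B2-C9 forms and B2-C3 breaks. The step drawn here, read from left to right, is a [1,5]-sigmatropic shift of a boryl group around a cyclopentadiene ring.

The reactant is a single neutral molecule built on a five-membered carbon ring, whose atoms run in the order C3, C1, C8, C6, C9 and back to C3. C3 is the one saturated carbon of that ring. It bears a hydrogen and the boron atom B2, which also carries two methyl groups, so boron has three carbon neighbours and no further substituent. The two double bonds of the ring are C8-C1 and C9-C6, and C6-C8 is the single bond between them. C1, C8 and C6 bear one hydrogen each. C9, the ring neighbour of C3 on the other side from C1, bears no hydrogen; its substituent is a phenyl ring with a fluorine atom at each of the two meta positions.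

Reading across the arrow, boron changes its point of attachment between two adjacent ring atoms. In the same step, C9-C6 drops to a single bond and C8-C1 drops to a single bond, while C3-C1 and C6-C8 each rise to a double bond. The two methyl groups stay on boron, the hydrogen of C3 stays on C3, and the fluorinated phenyl ring stays on C9. Reactant and product are isomers, with the same atoms and the same five-membered ring. What is new in the product is a saturated C9 that bears both boron and the fluorinated phenyl ring, and a C3 that now belongs to a double bond and bears hydrogen as its one substituent.

B3LYP-D3(BJ)/def2-SVP for energies, geometries and harmonic frequencies alike, an ideal gas at 298.15 K and 1 atm; in this class one molecule passes through the saddle point, and barriers count from the reactant at its lowest located minimum. From electronic to Gibbs free energy a barrier adds three changes: zero-point energy, thermal enthalpy, and entropy times minus the temperature. In electronic energy 9.7 kcal/mol, in free energy 10.7 kcal/mol: this reaction's correction comes to +1.0 kcal/mol. The entropy term alone comes to +1.7 kcal/mol: a single molecule keeps its translation and nearly all its rotation on the way to the saddle point. In the 46 reactions counted for this class the median correction is +0.8 kcal/mol, four in five from +0.3 kcal/mol to +1.2 kcal/mol; here it lies inside that range. What to try on a further reaction of the class: add 0.8 kcal/mol, allow a margin of 0.5 kcal/mol; at least four cases in five stayed inside that. Here: 9.7 kcal/mol plus 0.8 kcal/mol makes 10.5 kcal/mol, against 10.7 kcal/mol computed: 0.2 kcal/mol apart, inside the margin.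

How often such an estimate holds was counted on some computed cases of the class; for further cases it may hold less often.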